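Note to self, for rereading. In `C[Se@:9]([C@@H:6](C#N)[CH3:2])=[O:4]>>N#C[CH:6]=[CH2:2].C[Se:9][OH:4]` the bonds change inside a ring of five reacting atoms at the saddle point: Se9, O4, H2, C2 and C6. The reactant in plain form is `C[C@H](C#N)[Se@@](C)=O`. Its selenium carries three groups: a methyl group, the oxygen O4, drawn with a double bond, and the carbon C6. C6 carries a cyano group and one hydrogen, and it is joined to C2. C2 is a methyl carbon with three hydrogens, and H2 is one of them. One product is the alkene `[CH2:2]=[CH:6]C#N`, with the cyano group still on C6 and a methylene end at C2. The other product is `C[Se:9][OH:4]`, which keeps the methyl group on Se9 and has O4 between Se9 and H2 as a hydroxyl group.

As drawn, from left to right, this step is a selenoxide syn elimination.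

Now the account of the step, atom by atom. One bond forms: H2-O4. Two bonds break: H2-C2 and C6-Se9. Two further bonds change order: C2-C6 rises to a double bond and Se9-O4 drops to a single bond. Se9 and H2 start on neighbouring carbons, Se9 on C6 and H2 on C2, so both of the breaking bonds sit on the pair of carbons that ends up as the alkene. H2 goes from C2 to O4 and Se9 parts from C6, all in the same step. O4 starts with Se9 as its one neighbour and ends with two neighbours, Se9 and the former H2. Se9 starts with three groups and ends with two, the methyl group and O4. C2 ends with two hydrogens, and C6 ends with the cyano group and its one hydrogen. The cyano group sits directly on C6, one atom away from the carbon that gives up H2. The methyl group sits directly on Se9. Neither of these two groups has a bond that changes. The drawn reactant carries stereo marks at Se9 and at C6, and the drawn products carry none. No atom in the drawn structures has a formal charge.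

How far a bond has come means the share that it has made of its change in Wiberg bond order between the path's two ends; energies are electronic, at B3LYP-D3(BJ)/def2-SVP, in the gas phase, counted from the minimum at the reactant end of the path. The barrier comes to 16.1 kcal/mol, the reaction energy to -2.6 kcal/mol. At the saddle point H2-O4 measures 1.30 Å (bond order 0.39), H2-C2 measures 1.31 Å (bond order 0.51) and C6-Se9 measures 2.55 Å (bond order 0.39). On the mean the three forming and breaking bonds have come 48% of their way at the saddle point; the 35 steps of its class computed alike show a median of 46%, eight of ten between 44% and 48%: this step lies at the upper edge of that span, within a point of its end. Halved at the median of their reaction energies, -6.7 kcal/mol, these steps show a median of 46% at the saddle points of the more downhill half and of 47% in the other half: within a point of each other: in this class the two halves do not part; this step is of the less downhill half. Three classes computed alike, in the order of their median reaction energies, each with that median and with the median of how far the bonds have come at its saddle points: 31 steps of the kind a gas-phase insertion of a singlet carbene into the O-H bond of a single alcohol molecule: -60.7 kcal/mol, 59%; this step's own class, 35 steps: -6.7 kcal/mol, 46%; 181 steps of the kind a retro-Diels-Alder loss of an alkyne from a 7-oxanorbornadiene to a furan: +11.1 kcal/mol, 60%. Within 2 points of the median of this step's class: there lie eight of ten or more of its steps, and so much a next step of the class has to allow for. For steps of this kind the more reliable ωB97M-V/def2-TZVP puts the barrier about 8 kcal/mol higher than B3LYP-D3(BJ)/def2-SVP does, which would make it about 24 kcal/mol for this step.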